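`N#CC[C:7]#[N+:3][S-:4].CO/[CH:1]=[CH:8]/C=O>>CO[C@@H:1]1[C:7](CC#N)=[N:3][S:4][C@H:8]1C=O`

`N#CC[C:7]#[N+:3][S-:4].O=C/[CH:8]=[CH:1]/c1ccco1>>N#CC[C:7]1=[N:3][S:4][C@@H:8](C=O)[C@@H:1]1c1ccco1`

The two reactions drawn here belong to one class: read from left to right, each is a 1,3-dipolar cycloaddition of a nitrile sulfide to an alkene.

The single change between the two structures is the group on C1 of the alkene: a methoxy group in the methoxy member, a 2-furyl group in the 2-furyl member. In the methoxy member, the oxygen of this group is joined to C1 and carries a methyl group; in the 2-furyl member, a furan ring is joined to C1 through the ring carbon next to its oxygen. The nitrile sulfide is the same molecule in both reactions: C7 carries a cyanomethyl group and is triply bonded to N3, which bears a positive formal charge, and the terminal S4 bears a negative one. In each alkene, C1 and C8 are joined by a double bond, each carries one hydrogen, and C8 carries an aldehyde group. In both reactions two bonds form, C7-C1 and S4-C8, and no bond breaks. C1-C8 drops to a single bond, and C7-N3 is drawn double in the product. The changed group therefore sits directly on a reacting atom, one that gains a bond. Each product is a five-membered ring of three carbon atoms, one nitrogen and one sulfur, with no formal charges. The ring runs through C1, C7, N3, S4 and C8, with the cyanomethyl group on C7 and the aldehyde group on C8.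

The kind of energy and the medium stay the same throughout: electronic energy, in the gas phase; either member's barrier starts from the separated molecules; both levels are asked on one set of geometries, optimised at B3LYP-D3(BJ)/def2-SVP; which barrier is the lower is said only for gaps over 1.0 kcal/mol. At M06-2X/def2-TZVP the barrier is 9.5 kcal/mol for the methoxy member and 5.4 kcal/mol for the 2-furyl member: the 2-furyl member has the lower one, by 4.1 kcal/mol. For the methoxy member the barrier at ωB97M-V/def2-TZVP is 7.9 kcal/mol, for the 2-furyl member it is 3.3 kcal/mol: the 2-furyl member has the lower one, by 4.6 kcal/mol. Set against M06-2X/def2-TZVP, ωB97M-V/def2-TZVP moves the methoxy member's barrier by -1.6 kcal/mol and the 2-furyl member's by -2.1 kcal/mol; the gap between the two, counted as the 2-furyl member's barrier less the methoxy member's, changes from -4.1 kcal/mol to -4.6 kcal/mol, by 0.5 kcal/mol. Taking the counted pairs of the class together, 1,039 pairs of 586 reactions, 1.3 kcal/mol is the median size of a barrier's move and 0.3 kcal/mol that of a gap's; eight of ten gaps move by 0.5 kcal/mol or less; counted over the 696 pairs whose gap is called at M06-2X/def2-TZVP: the same order at ωB97M-V/def2-TZVP in 641, the other order in none, too close to call in 55; this pair is among those counted. When a further pair of the class is taken up, what the gap is at M06-2X/def2-TZVP serves as the estimate at ωB97M-V/def2-TZVP, and 0.5 kcal/mol is what eight of ten keep within; against a gap's 0.3 kcal/mol, a barrier's own median move is 1.3 kcal/mol: twice as much or more; these numbers are on the change of level alone, not on how true either level is. This pair's gap moves by 0.5 kcal/mol, within the 0.5 kcal/mol that eight of ten keep; the 2-furyl member has the lower barrier at M06-2X/def2-TZVP and at ωB97M-V/def2-TZVP alike: the order holds.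

How often such an estimate holds was counted on some computed cases of the class; for further cases it may hold less often.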